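The bonds to make and break in `O=C[C:1]1([N+:2](=[O:8])[O-:4])CCCCC[CH2:7]1>>O=C[C:1]1=[CH:7]CCCCC1.[N:2](=[O:8])[OH:4]` are H7-O4, new on the product side, and H7-C7 and C1-N2, both gone from it.

As drawn, from left to right, this step is a five-centre loss of nitrous acid from a nitroalkane.

What is the molecule on the left? `O=C[C:1]1([N+:2](=[O:8])[O-:4])CCCCC[CH2:7]1` is a carbocycle of seven ring atoms, with a formyl group and a nitro group on the same ring carbon, C1.

What sits at the reacting atoms? C1 has four neighbours: the formyl carbon, N2, C7 and a ring methylene carbon. C7 is a methylene carbon of the ring, and H7 is one of its two hydrogens. In the nitro group, N2 bears the formal positive charge, O4 bears the formal negative charge, and O8 is joined to N2 by a double bond.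

What stands on the right? There are two neutral molecules. `O=C[C:1]1=[CH:7]CCCCC1` is the ring again, now a cycloalkene carrying the formyl group on C1: C7-C1 rises to a double bond, and C7 carries one hydrogen. In `[N:2](=[O:8])[OH:4]`, N2 has left C1 and has O8 and O4 as its two neighbours. H7 passes from C7 to O4, which is joined to N2 by a single bond.

A reaction energy is the difference between the separate, relaxed molecules of the two sides; the geometries come from B3LYP-D3(BJ)/def2-SVP and stay the same at both levels; the comparison is of electronic energies in the gas phase. From B3LYP-D3(BJ)/def2-SVP to B3LYP-D3(BJ)/def2-TZVP this step's reaction energy goes from 16.2 kcal/mol to 9.0 kcal/mol: a shift of -7.2 kcal/mol. Among the 94 steps counted for this class, the shift has a median of -6.4 kcal/mol, eight of ten from -7.4 kcal/mol to -5.5 kcal/mol; this step, one of those counted, lies inside that span. For a further step in this class, its reaction energy at B3LYP-D3(BJ)/def2-SVP less 6.4 kcal/mol stands for the one at B3LYP-D3(BJ)/def2-TZVP; 1.0 kcal/mol is the margin, that span's farthest reach from its median; the margin is on the shift between the two levels alone, not on how accurate either level is. Applied to this step, the rule turns 16.2 kcal/mol into 9.8 kcal/mol (less 6.4 kcal/mol); at B3LYP-D3(BJ)/def2-TZVP the calculation gives 9.0 kcal/mol, 0.8 kcal/mol away, inside the margin; if the 6.4 kcal/mol is left out, the gap comes to 7.2 kcal/mol.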